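`C[C:7]#[N+:6][S-:2].CO[C:8]1=[CH:4]CCC1=O`

You have to make C7-C4 and S2-C8 and take bond order out of C7-N6 and C4-C8, all in this reaction: `C[C:7]#[N+:6][S-:2].CO[C:8]1=[CH:4]CCC1=O>>CO[C@@:8]12C(=O)CC[C@@H:4]1[C:7](C)=[N:6][S:2]2`. The step drawn here, read from left to right, is a 1,3-dipolar cycloaddition of a nitrile sulfide to an alkene.

What do you have on the left? The nitrile sulfide is a chain of four heavy atoms: a methyl group on C7, C7 triply bonded to N6, and S2 at the far end, attached to N6. As drawn, N6 carries a formal positive charge and S2 a formal negative charge. C7 bears no hydrogen; its only neighbours are the methyl carbon and N6.

And the partner? It is a cyclopentenone: a ring of five carbon atoms that holds a ketone group and, within the ring, the double bond C4-C8. C8 bears a methoxy group and is bonded directly to the ketone carbon. C4 bears one hydrogen and a ring methylene group.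

Which end meets which? C7 bonds to C4, the alkene carbon with the hydrogen, and S2 bonds to C8, the alkene carbon with the methoxy group. No bond is lost outright.

What is new in the product? A five-membered ring of S2, N6, C7, C4 and C8 now shares C4-C8 with the carbocycle. C7-N6 is drawn as a double bond, with the methyl group still on C7, and C4-C8 drops to a single bond. The formal charges are gone. C8 now bears S2 beside its methoxy group, and C4 bears C7 beside its hydrogen.

Counted from the complex of the two partners: electronic energies, gas phase, geometries from B3LYP-D3(BJ)/def2-SVP throughout. The two molecules first bind to a complex that lies 1.4 kcal/mol below them at B3LYP/def2-SVP; from the separated molecules the saddle point stands at 10.5 kcal/mol: the barriers here count from the complex, where the climb starts. The depth of the complex is no sharp number here: in a double-zeta basis close partners borrow each other's basis functions, and that lowers both the complex and the transition state by a few kcal/mol against the separated molecules. Between B3LYP/def2-SVP and B3LYP-D3(BJ)/def2-SVP this step's barrier moves by -2.3 kcal/mol: from 11.9 kcal/mol to 9.6 kcal/mol. Its class, 667 steps computed alike, has a median of -2.7 kcal/mol for that change, with eight of ten from -3.8 kcal/mol to -1.2 kcal/mol: this step lies inside that span. In eight of ten or more of these steps the class's median, added to the barrier at B3LYP/def2-SVP, gave the barrier at B3LYP-D3(BJ)/def2-SVP to within 1.5 kcal/mol: on a next step of the class computed alike allow for that much. On this step itself 11.9 kcal/mol with the median added gives 9.2 kcal/mol, 0.4 kcal/mol from the 9.6 kcal/mol at B3LYP-D3(BJ)/def2-SVP: within that allowance; without the median added the miss is 2.3 kcal/mol; this step is one of the 667 steps counted.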